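What could the forecaster see, and what could it not? It had the drawn structures, the bonds that change, the level and the medium. It could see no energy, no length and no bond order from the calculation. The drawing is `CC[C:6]#[CH:8].C[BH:1]C>>CC[C:6](=[CH2:8])[B:1](C)C`. The step drawn here, read from left to right, is a hydroboration of an alkyne by a free monomeric borane, boron and hydrogen adding to one side over four centres. Partner A is `[CH:8]#[C:6]CC`, which bears C6 and C8, and partner B is `C[BH:1]C`, which bears B1 and H1. C6 carries the ethyl group, and C8 is the terminal carbon of the triple bond. B1 carries two methyl groups and H1. In the product B1 stands on C6 and the former H1 stands on C8. Two bonds form, C6-B1 and C8-H1, and one breaks, B1-H1.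

From these structures the forecaster reasoned that the empty p orbital of boron would reach for the π system of the triple bond. The forecaster expected H1 to pass to C8 in the same event. It reasoned that boron on C6 was the less common orientation. The ethyl group on C6 should get in the way of the incoming boron. The forecaster concluded that this should push the barrier up. The forecaster judged that the strong pull of the empty orbital should still hold the barrier down. The forecaster pictured an early transition state with the boron-carbon contact developed and the hydrogen transfer only beginning. The forecaster expected B1-H1 to be stretched and C8-H1 to be still long.

What has to be known next is how much energy is at stake. Any energy needs its terms stated: barriers are counted from the separated molecules; unless something else is named they are given in electronic energy, in the gas phase, at ωB97X-D/def2-SVP//B3LYP-D3(BJ)/def2-SVP. For the step as a whole, the calculation gives a reaction energy of -52.4 kcal/mol in electronic energy between the separate, relaxed molecules of the two sides at ωB97X-D/def2-SVP//B3LYP-D3(BJ)/def2-SVP in the gas phase. How hard is the crossing? The step has a barrier in electronic energy above the complex of the two partners at ωB97X-D/def2-SVP//B3LYP-D3(BJ)/def2-SVP in the gas phase that comes to 3.7 kcal/mol. Next comes a barrier in electronic energy above the separated molecules at ωB97X-D/def2-SVP//B3LYP-D3(BJ)/def2-SVP in the gas phase that comes to -0.9 kcal/mol. The blind forecast of 10.0 kcal/mol for the barrier in electronic energy above the separated molecules at ωB97X-D/def2-SVP//B3LYP-D3(BJ)/def2-SVP in the gas phase was 10.9 kcal/mol too high. The minus sign means that the saddle point lies below the separated molecules, which first bind to a complex 4.6 kcal/mol below them. Keep basis-set superposition in mind: with a double-zeta basis, partners that sit close use each other's basis functions, so the complex and the saddle point both come out a few kcal/mol too low relative to the separated molecules.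

What does it cost each partner to take up the geometry of the saddle point? For the alkyne side the calculation has an electronic distortion energy of partner A of 6.7 kcal/mol at B3LYP-D3(BJ)/def2-SVP in the gas phase. The borane side comes with an electronic distortion energy of partner B of 19.8 kcal/mol at B3LYP-D3(BJ)/def2-SVP in the gas phase. Set against these costs is an electronic interaction energy of -25.9 kcal/mol between the two distorted partners at the transition state at B3LYP-D3(BJ)/def2-SVP in the gas phase.

What motion carries the system across? The optimised structure has a single imaginary frequency of 296i cm-1. Of the stretching of the three forming and breaking bonds in the imaginary mode, C8-H1 makes up 81%.

How far has each bond come? A length alone leaves that open. For the measure, the bond orders are of Wiberg's kind, in the IAO basis and the charges are IAO charges, at B3LYP-D3(BJ)/def2-SVP. The structure carries C6-B1 with a bond order of 0.53 at the transition state, C8-H1 with a bond order of 0.13 and B1-H1 with a bond order of 0.75. C6-B1 has covered 49% of the way to its product bond order, while C8-H1 has covered 14% of the way to its product bond order. B1-H1 has covered 22% of the way to its product bond order, and the three forming and breaking bonds have made 29% of their change in bond order on average. The blind forecast that the transition state would be early holds: the transition state is early.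

How do the two new bonds stand to each other along the path? Along the path C8-H1 lags behind C6-B1, and along the path the bonds change in one stage.

Which distances go with these bond orders? The new bond to boron shows C6-B1 measuring 1.78 Å at the transition state, and the path closes with C6-B1 measuring 1.58 Å at the product end of the path. The bond that breaks has B1-H1 measuring 1.21 Å at the reactant end of the path and B1-H1 measuring 1.25 Å at the transition state. The forecast of 1.35 Å for B1-H1 was 0.10 Å too long, which counts as a hit. What remains to be asked about is the new bond to hydrogen, with C8-H1 measuring 1.09 Å at the product end of the path and C8-H1 measuring 1.82 Å at the transition state. The forecast of 1.60 Å for C8-H1 was 0.22 Å too short.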